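What can be read off the drawing before any number is asked for? The reactant `C[c:5]1[nH][n:2][cH:7][c:4]1N` is a five-membered ring with two adjacent nitrogen atoms. C5 bears a methyl group and is bonded to the ring nitrogen that carries a hydrogen. C4, next to C5, bears an amino group. C7 carries only a hydrogen and sits between C4 and N2. With labels the step is `C[c:5]1[nH][n:2][cH:7][c:4]1N>>C[C:5]12N[N:2]1[CH:7]=[C:4]2N`.

Which bond has to be made? C5-N2 forms, across the ring. C5, the hydrogen-bearing nitrogen and N2 then make a ring of three atoms, and C5, C4, C7 and N2 make a ring of four atoms that shares the new bond. In the product `C[C:5]12N[N:2]1[CH:7]=[C:4]2N` C5 has four single bonds, and the one double bond left in the ring skeleton lies between C4 and C7.

What would one expect from this alone? The forecaster reasoned that the delocalized ring must be given up entirely and that two small rings are taken on in exchange. It thought that the methyl group would not help and that the amino group would be a mere spectator. The forecaster judged the product to lie very high, so it expected the transition state to come late. The forecaster argued that only a single bond forms and that no intermediate or second event intervenes, so it expected a path in one stage. The barrier, it reasoned, should exceed the energy of reaction, and on that ground it guessed a very high value.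

Two conventions have to be known before the path can be followed. On energies, the level is B3LYP-D3(BJ)/def2-SVP in the gas phase and the energies are given in electronic energy, unless something else is named; a barrier is counted from the minimum at the reactant end of the path. On bonds, by bond order is meant the Wiberg bond order in the IAO basis.

How many stages does the path have? On this point, the blind forecast that the path would run in one stage holds: the path runs in one stage.

Where on the path does the energy peak, and how far apart are C5 and N2 there? The calculation gives this point: 19% into the stretch of the path in which the bonds change, the electronic energy at B3LYP-D3(BJ)/def2-SVP in the gas phase stands at 109.9 kcal/mol above the minimum at the reactant end of the path; C5-N2 is 1.91 Å long (bond order 0.45). That is the saddle point, and the climb to it comes out as a barrier of 109.9 kcal/mol in electronic energy above the minimum at the reactant end of the path at B3LYP-D3(BJ)/def2-SVP in the gas phase. A second level on the same geometry gives a barrier of 104.3 kcal/mol in electronic energy above the minimum at the reactant end of the path at ωB97M-V/def2-TZVP//B3LYP-D3(BJ)/def2-SVP in the gas phase. As for the height, the blind forecast of 85.0 kcal/mol for the barrier in electronic energy above the minimum at the reactant end of the path at B3LYP-D3(BJ)/def2-SVP in the gas phase came out 24.9 kcal/mol too low.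

What is there to look at beyond the saddle point? The same pair of atoms, C5 and N2, and the energy that goes with their distance. According to the calculation, 45% into the stretch of the path in which the bonds change, the electronic energy at B3LYP-D3(BJ)/def2-SVP in the gas phase stands at 105.7 kcal/mol above the minimum at the reactant end of the path; C5-N2 is 1.80 Å long (bond order 0.69).

One question remains, the place of the transition state among the bond changes. On that, the blind forecast that the transition state would be late does not hold: judged by how far the bond changes have come, the transition state is early.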